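On the board we have the two molecules and the ring they give, `CCC(=O)[N-:9][N+:4](C)=[CH2:6].CC(=O)O[CH:2]=[CH2:3]>>CCC(=O)[N:9]1[N:4](C)[CH2:6][CH2:3][C@H:2]1OC(C)=O`, and we start with what sits on the reacting atoms. N9 carries the propanoyl group and a formal negative charge. Its neighbour N4 carries a methyl group and a formal positive charge, and N4 is double-bonded to C6, a bare methylene end. In the other molecule, C2 carries the acetoxy group and is double-bonded to C3, which is also a methylene end.

As drawn, from left to right, this step is a 1,3-dipolar cycloaddition of an azomethine imine to an alkene. Two bonds form, C6-C3 and N9-C2. C6-N4 drops to a single bond, and so does C3-C2. The product as drawn holds a five-membered ring with two neighbouring nitrogens. The transition state we follow has the endo shape.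

How high should the climb be? One would expect the propanoyl group on N9 to temper the nucleophilicity of that nitrogen and to raise the climb. The forecaster thought the alkene would be a mismatched and weakly activated partner for this dipole. For the far end of the path, the forecaster reasoned that trading a carbon-carbon pi bond and the pi system of the dipole for two new single bonds would pay well. Part of that gain should go on losing the delocalisation of the dipole.

Now we need a convention for the energies: the level is ωB97M-V/def2-TZVP//B3LYP-D3(BJ)/def2-SVP in the gas phase, the energies are given in electronic energy and a barrier is counted from the separated molecules, unless something else is named. The calculation gives a barrier of 14.2 kcal/mol at ωB97M-V/def2-TZVP//B3LYP-D3(BJ)/def2-SVP in the gas phase, in electronic energy, above the separated molecules. The blind forecast of 16.0 kcal/mol for the barrier in electronic energy above the separated molecules at ωB97M-V/def2-TZVP//B3LYP-D3(BJ)/def2-SVP in the gas phase was 1.8 kcal/mol too high, which counts as a hit.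

Where do we start counting? We can equally start at the complex, and then we write a barrier of 16.4 kcal/mol at ωB97M-V/def2-TZVP//B3LYP-D3(BJ)/def2-SVP in the gas phase, in electronic energy, above the complex of the two partners. Let us look at the two zeros once more on the functional that supplied the structures. Counted from the complex of the two partners the barrier in electronic energy at B3LYP-D3(BJ)/def2-SVP in the gas phase is 6.3 kcal/mol higher than counted from the separated molecules. The depth of the complex is no sharp number here: in a double-zeta basis close partners borrow each other's basis functions, and that lowers both the complex and the transition state by a few kcal/mol against the separated molecules.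

Next we keep the structures and change the method. Keeping the structures of the saddle point and of the minima on both sides as B3LYP-D3(BJ)/def2-SVP gave them, the barrier in electronic energy above the separated molecules in the gas phase is 5.7 kcal/mol at B3LYP-D3(BJ)/def2-SVP, 6.1 kcal/mol at B3LYP-D3(BJ)/6-31G(d), 5.1 kcal/mol at PBE0-D3(BJ)/def2-SVP, 14.7 kcal/mol at ωB97X-D/def2-TZVP and 14.2 kcal/mol at ωB97M-V/def2-TZVP. Taking the changes one at a time, going from B3LYP-D3(BJ)/def2-SVP to B3LYP-D3(BJ)/6-31G(d)//B3LYP-D3(BJ)/def2-SVP, in electronic energy in the gas phase, moves the barrier, counted from the separated molecules, by 0.4 kcal/mol: the two values count as about the same. Next, going from B3LYP-D3(BJ)/def2-SVP to PBE0-D3(BJ)/def2-SVP//B3LYP-D3(BJ)/def2-SVP, in electronic energy in the gas phase, moves the barrier, counted from the separated molecules, by 0.6 kcal/mol: the two values count as about the same. Then, going from B3LYP-D3(BJ)/def2-SVP to ωB97X-D/def2-TZVP//B3LYP-D3(BJ)/def2-SVP, in electronic energy in the gas phase, raises the barrier, counted from the separated molecules, by 9.0 kcal/mol.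

That leaves the place where the step leads. We find a reaction energy of -43.0 kcal/mol at ωB97M-V/def2-TZVP//B3LYP-D3(BJ)/def2-SVP in the gas phase, in electronic energy, between the minima at the two ends of the path. We also have a reaction energy of -38.1 kcal/mol at B3LYP-D3(BJ)/def2-SVP in the gas phase, in electronic energy, between the minima at the two ends of the path. We record a reaction energy of -53.4 kcal/mol at ωB97M-V/def2-TZVP//B3LYP-D3(BJ)/def2-SVP in the gas phase, in electronic energy, between the separate, relaxed molecules of the two sides. The blind forecast of -33.0 kcal/mol for the reaction energy in electronic energy between the separate, relaxed molecules of the two sides at ωB97M-V/def2-TZVP//B3LYP-D3(BJ)/def2-SVP in the gas phase was 20.4 kcal/mol too high.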